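When `CC/C(C)=[S+]/[O-]` adds across the triple bond of `C#CC(F)(F)F`, which of the two possible orientations does the calculation favour, and by how much?

Start with what the drawings show. In `CC/[C:3](C)=[S+:2]/[O-:5]`, C3 carries an ethyl group and a methyl group and is double-bonded to S2. S2 bears a formal positive charge and is joined to O5, which bears a formal negative charge. In `FC(F)(F)[C:4]#[CH:6]`, the triple bond joins C4, which carries the trifluoromethyl group, to C6, which carries a hydrogen. The chain of C3, S2 and O5 has two ends, and the triple bond has two carbons, so two pairings exist.

On the path named substituted carbon at carbon, the reaction is `CC/[C:3](C)=[S+:2]/[O-:5].FC(F)(F)[C:4]#[CH:6]>>CC[C@:3]1(C)[S:2][O:5][CH:6]=[C:4]1C(F)(F)F`. Here C3-C4 forms, O5-C6 forms, and the product is `CC[C@]1(C)SOC=C1C(F)(F)F`. On the path named substituted carbon at oxygen, the reaction is `CC/[C:3](C)=[S+:2]/[O-:5].FC(F)(F)[C:4]#[CH:6]>>CC[C@@:3]1(C)[S:2][O:5][C:4](C(F)(F)F)=[CH:6]1`. There C3-C6 forms, O5-C4 forms, and the product is `CC[C@:3]1(C)[CH:6]=[C:4](C(F)(F)F)[O:5][S:2]1`. On both paths C3-S2 drops to a single bond and C4-C6 drops to a double bond. Each product holds a five-membered ring in which sulfur and oxygen are neighbours. In both products C3 keeps its ethyl and methyl groups. The trifluoromethyl group stands on the ring carbon next to C3 in the one product and on the ring carbon next to O5 in the other.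

The forecaster reasoned that C3 would be the nucleophilic end of the chain (probably a mistake, since in a sulfine that end is usually the oxygen) and that O5 would bond late and weakly. The trifluoromethyl group was thought to polarise the triple bond, and the forecaster judged that C6 would attract nucleophiles. The forecaster expected that the decisive orbital match would pair C3 with C6 and leave O5 to close onto C4. The forecaster argued that the other pairing would put two heavily substituted carbons next to each other. It thought that the trifluoromethyl group would cost little beside the small oxygen. The forecaster expected that the substituted carbon at oxygen path would have the lower barrier, and it guessed the size of the gap.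

Barriers are counted from the separated molecules; unless something else is named they are given in electronic energy, in the gas phase, at ωB97M-V/def2-TZVP//B3LYP-D3(BJ)/def2-SVP. On the order of the two barriers, the blind forecast that the substituted carbon at oxygen path would have the lower barrier does not hold: the barrier in electronic energy above the separated molecules at ωB97M-V/def2-TZVP//B3LYP-D3(BJ)/def2-SVP in the gas phase on the substituted carbon at carbon path, 18.6 kcal/mol, is lower than that on the substituted carbon at oxygen path, 21.5 kcal/mol. The blind forecast of 4.0 kcal/mol for the gap by which the substituted carbon at oxygen path would lie below the other, both barriers taken in electronic energy above the separated molecules at ωB97M-V/def2-TZVP//B3LYP-D3(BJ)/def2-SVP in the gas phase, came out 6.9 kcal/mol too large.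

Put as a single figure, the barrier in electronic energy above the separated molecules at ωB97M-V/def2-TZVP//B3LYP-D3(BJ)/def2-SVP in the gas phase of the substituted carbon at carbon path lies 2.9 kcal/mol below that of the substituted carbon at oxygen path. The substituted carbon at carbon path is favoured over the substituted carbon at oxygen path, of the paths computed.

What do the two transition states look like? In each, the reacting atoms form a ring of five atoms. The bond orders are of Wiberg's kind, in the IAO basis, at B3LYP-D3(BJ)/def2-SVP. The optimised geometry has 2.41 Å for C3-C4 and 1.98 Å for O5-C6 at the transition state of the substituted carbon at carbon path. The rival saddle point has 2.25 Å for C3-C6 and 2.11 Å for O5-C4 at the transition state of the substituted carbon at oxygen path. By these lengths, O5 bonds earlier than the forecaster guessed, at least on the substituted carbon at carbon path. As for the position along each path, the transition state is early in both paths. On the bonds themselves, the two paths are about the same in the mean share of their change in bond order that the two forming bonds have made and the synchronicity, all at the transition state.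

For the two products, the reaction energy in electronic energy between the separate, relaxed molecules of the two sides at ωB97M-V/def2-TZVP//B3LYP-D3(BJ)/def2-SVP in the gas phase on the substituted carbon at carbon path, -56.6 kcal/mol, is lower than that on the substituted carbon at oxygen path, -53.2 kcal/mol. A further pair of barriers comes from the method that supplied the geometries: the barrier in electronic energy above the separated molecules at B3LYP-D3(BJ)/def2-SVP in the gas phase on the substituted carbon at carbon path, 7.5 kcal/mol, is lower than that on the substituted carbon at oxygen path, 12.1 kcal/mol.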